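Bonds to make and break in `C1C[C:7](=[O+:4][O-:2])C1.FC(F)CC[SH:8]>>FC(F)CC[S:8][C:7]1([O:4][OH:2])CCC1`: C7-S8 and O2-H8 form, S8-H8 breaks. C7-O4 drops to a single bond. As drawn, from left to right, this step is an addition of the S-H bond of a single thiol molecule across a carbonyl oxide, computed in the gas phase. Partner A is `[O-:2][O+:4]=[C:7]1CCC1`, which bears O2, O4 and C7, and partner B is `FC(F)CC[SH:8]`, which bears S8 and H8. Partner A is built on a four-membered carbon ring. C7 is the ring carbon bearing O4, which is drawn with the positive charge, and O2 is the terminal oxygen, drawn with the negative one. In partner B, S8 stands at one end of a three-carbon chain, with two fluorines on the carbon at the other end. In the product, C7 carries S8 and O4, and O2 carries the former H8.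

Things to settle: how long are the three bonds at the transition state, how far has each come, does H8 leave S8 in step with reaching O2, which partner gives electrons, and how high is the climb?

The optimised structure has C7-S8 at 2.66 Å and O2-H8 at 1.60 Å and S8-H8 at 1.44 Å at the transition state. For how far each has come, by bond order is meant the Wiberg bond order in the IAO basis, by charge the IAO charge, at B3LYP-D3(BJ)/def2-SVP. C7-S8 has made 22% of its change in bond order at the transition state. O2-H8 has made 18% of its change in bond order, and S8-H8 has made 17% of its change in bond order. On placement, the transition state is early, and the path has a single stage.

H8 passes from S8 to O2 in this step. Along the path O2-H8 and S8-H8 change together, and at the transition state, O2-H8 and S8-H8 are about equally far along.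

Which partner gives electrons? Partner B has given up 0.03 e of charge at the transition state, and partner A has taken up 0.03 e of charge at the transition state. On the orbital side, the gap from the HOMO of partner A to the LUMO of partner B at B3LYP-D3(BJ)/def2-SVP, 6.5 eV, is larger than the gap from the HOMO of partner B to the LUMO of partner A at B3LYP-D3(BJ)/def2-SVP, 4.7 eV.

Now the energies: energies are given in electronic energy at ωB97M-V/def2-TZVP//B3LYP-D3(BJ)/def2-SVP in the gas phase and a barrier is counted from the complex of the two partners, unless something else is named. What does it cost to bend each partner into its transition-state shape? The electronic distortion energy of partner A at B3LYP-D3(BJ)/def2-SVP in the gas phase, 6.9 kcal/mol, is larger than that of partner B, 3.7 kcal/mol. Against that cost stands an electronic interaction energy of -23.0 kcal/mol between the two distorted partners at the transition state at B3LYP-D3(BJ)/def2-SVP in the gas phase.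

How high is the step? The calculation gives a barrier that comes to 3.4 kcal/mol above the complex of the two partners, in electronic energy at ωB97M-V/def2-TZVP//B3LYP-D3(BJ)/def2-SVP in the gas phase. Where does it end? The path closes with a reaction energy of -39.3 kcal/mol between the minima at the two ends of the path, in electronic energy at ωB97M-V/def2-TZVP//B3LYP-D3(BJ)/def2-SVP in the gas phase.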